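On seeing `[H]/N=[CH:7]/[CH:3]([NH2:2])C[C:9](C)=[O:6]` beside `[H]/[N:2]=[CH:3]/C[C:9](C)([OH:6])/[CH:7]=N/[H]`, the forecaster thought of a group transfer inside one molecule. The drawn structures say this much to anyone. C7, the carbon of the imine group, leaves C3 and ends up on the ketone carbon C9. H2 leaves the amino nitrogen N2 and ends up on the carbonyl oxygen O6. The labelled reaction is `[H]/N=[CH:7]/[CH:3](C[C:9](C)=[O:6])[NH2:2]>>[H]/N=[CH:7]/[C:9](C)(C/[CH:3]=[N:2]/[H])[OH:6]`. C3-C7 breaks and C9-C7 forms; N2-H2 breaks and O6-H2 forms. The reacting atoms close a ring of six atoms at the saddle point.

What would somebody without a computer make of that? The forecaster reasoned that the lone pair on N2 pushes C7 out while C9 takes it up and O6 collects the proton. It reasoned that a carbon fragment bridges two centres with greater difficulty than a hydrogen does, so that the climb should be harder than in a plain hydrogen shift. The forecaster thought that the imine group on C7 would help by spreading the negative character of the migrating carbon, a mistaken premise, since C7 is itself the imine carbon and that charge would lie in a σ orbital, out of conjugation with the C=N π bond. With no outside relay for the proton, the barrier was still expected to be a serious one. The forecaster judged the exchange of a ketone and an amine for an alcohol and a second imine to be close to thermoneutral, and it concluded that the transition state should be central. From that midpoint the forecaster inferred a stretched but still unsevered C3-C7 contact. The proton was expected to be shared between nitrogen and oxygen, with N2-H2 somewhat elongated.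

What has to be known before any of this can be weighed? The geometry comes ahead of the energies. How long is the carbon-carbon contact that is given up? It starts with C3-C7 at 1.52 Å at the reactant end of the path, and the optimised saddle point has C3-C7 at 2.19 Å at the transition state. The forecast of 2.10 Å for C3-C7 is 0.09 Å shorter than the calculated value and counts as a hit. Its partner on the other side of C7 is found as C9-C7 at 1.93 Å.

Where is the proton at that moment? The amino group begins with N2-H2 at 1.02 Å at the reactant end of the path, and at the top of the path the structure shows N2-H2 at 1.06 Å at the transition state and O6-H2 at 1.67 Å. On the nitrogen side of the proton: the forecast of 1.20 Å for N2-H2 is 0.14 Å longer than the calculated value and counts as a hit.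

Lengths alone do not tell how much bonding has changed, and a second yardstick is needed. For what comes next, bond orders are Wiberg bond orders in the IAO basis and charges are IAO charges, at B3LYP-D3(BJ)/def2-SVP. On the carbon side, C3-C7 has made 71% of its change in bond order at the transition state, and C9-C7 has made 52% of its change in bond order. On the proton side, N2-H2 has made 18% of its change in bond order, and O6-H2 has made 16% of its change in bond order. Does the proton travel with the carbon? Along the path N2-H2 lags behind C3-C7, and along the path C9-C7 changes before O6-H2. As a figure for the whole ring, on average the four forming and breaking bonds stand at 39% of their change in bond order at the transition state. As to the place of the saddle point on the path, the blind forecast that the transition state would be central does not hold: the transition state is early.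

How high is the climb, and between which ends? A convention has to be fixed here: the level is M06-2X/def2-TZVP//B3LYP-D3(BJ)/def2-SVP in the gas phase and the energies are given in electronic energy, unless something else is named; a barrier is counted from the minimum at the reactant end of the path. The two ends are separated by a reaction energy of 6.6 kcal/mol in electronic energy between the minima at the two ends of the path at M06-2X/def2-TZVP//B3LYP-D3(BJ)/def2-SVP in the gas phase. At this level and between these minima, the reaction is more uphill than the nearly thermoneutral exchange that the forecaster expected. The calculation puts the saddle point at a 66.2 kcal/mol barrier in electronic energy above the minimum at the reactant end of the path at M06-2X/def2-TZVP//B3LYP-D3(BJ)/def2-SVP in the gas phase. The blind forecast of 38.0 kcal/mol for the barrier in electronic energy above the minimum at the reactant end of the path at M06-2X/def2-TZVP//B3LYP-D3(BJ)/def2-SVP in the gas phase lies 28.2 kcal/mol under the calculated value.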